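Bonds to keep straight in `C[C@:1]1(c2ccc(Br)cc2)[CH:8]=[CH:4][O:3]1>>C/[C:1](c1ccc(Br)cc1)=[CH:8]/[CH:4]=[O:3]`. O3-C1 breaks. O3-C4 rises to a double bond, C8-C1 rises to a double bond, and C4-C8 drops to a single bond. One bond breaks and none forms, and the rest of the change is bond order moving around the ring.

The reactant is a four-membered ring. Going round it: C1, C8, C4, O3, and back to C1. C1 carries the methyl group and the bromophenyl group, and it is a stereocentre as drawn. C8 and C4 carry one hydrogen each. In the product C1 is a doubly bonded carbon, and the stereocentre is gone.

The step drawn here, read from left to right, is a four-electron ring opening of a 2H-oxete.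

Open questions for these notes. How high is the saddle point between the two structures? From which zero does that height count? How much does the number move when the level changes and the geometries stay?

Convention to begin with: what follows is electronic energy at ωB97M-V/def2-TZVP on geometries from B3LYP-D3(BJ)/def2-SVP in the gas phase wherever nothing else is named, with each barrier counted from the reactant at its lowest located minimum.

For the opening of this ring, the calculation gives a barrier in electronic energy above the reactant at its lowest located minimum at ωB97M-V/def2-TZVP//B3LYP-D3(BJ)/def2-SVP in the gas phase that comes to 26.2 kcal/mol.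

Now the zero. This step has one reactant, and the path has a minimum at its reactant end, a starting point of its own. That count yields a barrier in electronic energy above the minimum at the reactant end of the path at ωB97M-V/def2-TZVP//B3LYP-D3(BJ)/def2-SVP in the gas phase that comes to 26.2 kcal/mol.

Next, the level of theory. What does each one give for this one saddle point? The barrier in electronic energy above the reactant at its lowest located minimum in the gas phase, always with the saddle point and the minima on both sides as optimised at B3LYP-D3(BJ)/def2-SVP, comes to 21.4 kcal/mol at B3LYP-D3(BJ)/def2-SVP, 20.5 kcal/mol at B3LYP-D3(BJ)/6-31G(d), 23.5 kcal/mol at PBE0-D3(BJ)/def2-TZVP, 28.0 kcal/mol at ωB97X-D/def2-SVP and 26.2 kcal/mol at ωB97M-V/def2-TZVP.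

And how far does each one move from the level of the geometries? Taking them in turn, in electronic energy in the gas phase, the change from B3LYP-D3(BJ)/def2-SVP to B3LYP-D3(BJ)/6-31G(d)//B3LYP-D3(BJ)/def2-SVP moves the barrier, counted from the reactant at its lowest located minimum, by 0.9 kcal/mol, which counts as about the same. Next, in electronic energy in the gas phase, the change from B3LYP-D3(BJ)/def2-SVP to PBE0-D3(BJ)/def2-TZVP//B3LYP-D3(BJ)/def2-SVP raises the barrier, counted from the reactant at its lowest located minimum, by 2.1 kcal/mol. Then, in electronic energy in the gas phase, the change from B3LYP-D3(BJ)/def2-SVP to ωB97X-D/def2-SVP//B3LYP-D3(BJ)/def2-SVP raises the barrier, counted from the reactant at its lowest located minimum, by 6.6 kcal/mol.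

Where does the step lead? To an open chain, `C/[C:1](=[CH:8]/[CH:4]=[O:3])c1ccc(Br)cc1`, with the oxygen now a carbonyl oxygen on C4.

The step shows a reaction energy of -20.6 kcal/mol in electronic energy between the minima at the two ends of the path at ωB97M-V/def2-TZVP//B3LYP-D3(BJ)/def2-SVP in the gas phase.

The path also shows a reaction energy of -26.3 kcal/mol in electronic energy between the minima at the two ends of the path at B3LYP-D3(BJ)/def2-SVP in the gas phase.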